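In `COC(=O)C[N+:1]([B-:2](F)(F)[CH2:3][CH:4]=[CH2:9])=[CH2:5]>>COC(=O)C[N:1]([B:2](F)F)[CH2:5][CH2:9][CH:4]=[CH2:3]`, C9-C5 has to form and C3-B2 has to break. In the same step, C4-C3 rises to a double bond, C9-C4 drops to a single bond, and N1-C5 drops to a single bond. The three carbons C3, C4 and C9 leave boron and end up attached to C5 through C9.

This reactant carries a (methoxycarbonyl)methyl group on N1. The isobutyl member, `[CH2:9]=[CH:4][CH2:3][B-:2](F)(F)[N+:1](=[CH2:5])CC(C)C`, carries an isobutyl group on N1 and is otherwise the same. The varied group therefore stands on an atom that is an end of neither C9-C5 nor C3-B2, yet N1 is bonded directly to both C5 and B2. What does this exchange do to the height of the barrier? Does it reach C9-C5, whose end C5 is bonded to N1? Does it reach C3-B2, whose end B2 is bonded to N1? And where does each member's step end?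

For the energies, the setting, unless another is named: electronic energy, ωB97M-V/def2-TZVP//B3LYP-D3(BJ)/def2-SVP, the gas phase, with a barrier measured from the reactant at its lowest located minimum. Between the two members, going from the (methoxycarbonyl)methyl member to the isobutyl member raises the barrier in electronic energy above the reactant at its lowest located minimum at ωB97M-V/def2-TZVP//B3LYP-D3(BJ)/def2-SVP in the gas phase by 1.7 kcal/mol, from 7.1 kcal/mol to 8.8 kcal/mol.

Now the two saddle points. In each member the reacting atoms form a ring of six atoms, in the chair shape. For the progress of the bonds, by bond order is meant the Wiberg bond order in the IAO basis, at B3LYP-D3(BJ)/def2-SVP. Along the path, the transition state is early in both members. The questions at this point go to C9-C5, then to C3-B2, and then to how evenly the two change. Set side by side, the two members are about the same in the mean share of their change in bond order that the two forming and breaking bonds have made, the share of its change in bond order that C9-C5 has made, the share of its change in bond order that C3-B2 has made and the synchronicity, all at the transition state.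

The (methoxycarbonyl)methyl member ends in `C=CCCN(CC(=O)OC)B(F)F` and the isobutyl member in `C=CCCN(CC(C)C)B(F)F`. Comparing these two ends, the calculation has it that the reaction energy in electronic energy between the reactant and the product, each at its lowest located minimum at ωB97M-V/def2-TZVP//B3LYP-D3(BJ)/def2-SVP in the gas phase for the (methoxycarbonyl)methyl member, -27.0 kcal/mol, is lower than that for the isobutyl member, -23.4 kcal/mol.

One question remains, on the barriers from the energies of the geometry optimisation itself, and there the barrier in electronic energy above the reactant at its lowest located minimum at B3LYP-D3(BJ)/def2-SVP in the gas phase for the isobutyl member, 5.7 kcal/mol, is higher than that for the (methoxycarbonyl)methyl member, 4.4 kcal/mol.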